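`C[c:7]1o[c:5](O)[cH:3][c:2]1N`

Student: How much does the barrier of this ring closure move when the level of theory is changed?

Tutor: Look at the region in which the bonds change. At the saddle point the reacting atoms C5 and C7 form a ring of three atoms with the bridging oxygen, and the bond that closes it is C5-C7, a new bond. The starting material is `C[c:7]1o[c:5](O)[cH:3][c:2]1N`, a five-membered ring with one oxygen atom. C7 carries the methyl group, C5 the hydroxyl group, C2 the amino group, and C3 a hydrogen atom. C5 and C7 are both bonded to the ring oxygen and are unconnected to each other in the starting material. Joining them gives `C[C@@:7]12O[C@:5]1(O)[CH:3]=[C:2]2N`, in which the oxygen atom, C5 and C7 make up a small ring that shares the new bond with a ring of four carbon atoms. In the drawn product C2-C3 rises to a double bond.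

The saddle point and the minima on both sides were optimised at B3LYP-D3(BJ)/def2-SVP; the other levels are single points on those geometries. Two questions are open. What does the dispersion term do to the climb? What does going to the other level do to it?

A convention comes before any energy: barriers are counted from the minimum at the reactant end of the path; unless something else is named they are given in electronic energy, in the gas phase, at B3LYP-D3(BJ)/def2-SVP.

Take the dispersion term to begin with: at B3LYP-D3(BJ)/def2-SVP, in electronic energy, the D3(BJ) dispersion term moves the barrier, counted from the minimum at the reactant end of the path, by 0.1 kcal/mol, which counts as about the same. Next comes the change of level, where the calculation finds that in electronic energy in the gas phase, the change from B3LYP-D3(BJ)/def2-SVP to M06-2X/def2-TZVP//B3LYP-D3(BJ)/def2-SVP moves the barrier, counted from the minimum at the reactant end of the path, by 0.6 kcal/mol, which counts as about the same.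

Now the barriers themselves, in the same order of levels. For this ring closure, the barrier in electronic energy above the minimum at the reactant end of the path in the gas phase, always with the saddle point and the minima on both sides as optimised at B3LYP-D3(BJ)/def2-SVP, comes to 79.4 kcal/mol at B3LYP-D3(BJ)/def2-SVP, 79.4 kcal/mol at B3LYP/def2-SVP and 78.8 kcal/mol at M06-2X/def2-TZVP.

The reaction energies stand apart. How does the product minimum lie relative to the starting minimum? The geometry's own level yields a reaction energy in electronic energy between the minima at the two ends of the path at B3LYP-D3(BJ)/def2-SVP in the gas phase that comes to 60.5 kcal/mol. With the dispersion term left out, the result is a reaction energy in electronic energy between the minima at the two ends of the path at B3LYP/def2-SVP//B3LYP-D3(BJ)/def2-SVP in the gas phase that comes to 60.1 kcal/mol. The third level returns a reaction energy in electronic energy between the minima at the two ends of the path at M06-2X/def2-TZVP//B3LYP-D3(BJ)/def2-SVP in the gas phase that comes to 56.9 kcal/mol.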